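Take the two molecules as they are drawn. The diene `[CH2:1]=[CH:4]/[CH:8]=[CH:5]/SC` has a thiomethyl group on its end carbon C5, and its other end, C1, is a plain methylene. The dienophile `O=C/[CH:3]=[CH:6]/C(F)(F)F` has an aldehyde group on C3 and a trifluoromethyl group on C6. With the labels on, you have `CS/[CH:5]=[CH:8]/[CH:4]=[CH2:1]` and `O=C/[CH:3]=[CH:6]/C(F)(F)F`.

What can these two do? Each end of the diene must find a carbon of the dienophile, and you can pair them in two ways. In the ortho paths, C1-C6 forms and C5-C3 forms, as in `CS/[CH:5]=[CH:8]/[CH:4]=[CH2:1].O=C/[CH:3]=[CH:6]/C(F)(F)F>>CS[C@@H:5]1[CH:8]=[CH:4][CH2:1][C@@H:6](C(F)(F)F)[C@@H:3]1C=O`. In the meta paths, C1-C3 forms and C5-C6 forms, as in `CS/[CH:5]=[CH:8]/[CH:4]=[CH2:1].O=C/[CH:3]=[CH:6]/C(F)(F)F>>CS[C@@H:5]1[CH:8]=[CH:4][CH2:1][C@H:3](C=O)[C@H:6]1C(F)(F)F`. Either way, the reacting atoms form a ring of six atoms. C4-C8 rises to a double bond, while C1-C4, C5-C8 and C3-C6 drop to single bonds. Each pairing comes in two forms, endo and exo, with the same bonds changing. You therefore have four paths: endo ortho, endo meta, exo ortho and exo meta.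

What would you look for before any calculation? The forecaster reasoned that the sulfur would raise the diene's occupied orbital and concentrate it at C1. It reasoned that the aldehyde would lower the dienophile's empty orbital and concentrate it at C6. The best orbital pairing should join C1 with C6 and C5 with C3. The forecaster argued that the meta paths would pair the orbital lobes badly and would force the carbons bearing sulfur and the trifluoromethyl group to bond to each other. The forecaster expected an endo aldehyde to stabilize the geometry through the developing pi system. The exo arrangement should lose this and should push the trifluoromethyl group under the diene. The forecaster judged that the endo-exo split would be smaller than the ortho-meta split. The forecaster expected that the barriers would rise from endo ortho through exo ortho and endo meta to exo meta.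

Barriers are counted from the separated molecules; unless something else is named they are given in electronic energy, in the gas phase, at ωB97M-V/def2-TZVP//B3LYP-D3(BJ)/def2-SVP. The blind forecast that the barriers would rise in the order the endo ortho path, the exo ortho path, the endo meta path and the exo meta path holds as far as the calculation tells them apart: in rising order of the barrier in electronic energy above the separated molecules at ωB97M-V/def2-TZVP//B3LYP-D3(BJ)/def2-SVP in the gas phase: the endo ortho path, 9.8 kcal/mol; the exo ortho path, 11.5 kcal/mol; the endo meta path, 14.7 kcal/mol, and the exo meta path, 15.1 kcal/mol, about the same.

Take the ortho pair by itself. The endo ortho path is favoured over the exo ortho path, of the paths computed. As for the size of that gap, the barrier in electronic energy above the separated molecules at ωB97M-V/def2-TZVP//B3LYP-D3(BJ)/def2-SVP in the gas phase of the exo ortho path lies 1.7 kcal/mol above that of the endo ortho path. Set the two endo paths side by side and the barrier in electronic energy above the separated molecules at ωB97M-V/def2-TZVP//B3LYP-D3(BJ)/def2-SVP in the gas phase of the endo ortho path lies 4.9 kcal/mol below that of the endo meta path. Across the whole series you have a range of 5.3 kcal/mol between the lowest and the highest value of the barrier in electronic energy above the separated molecules at ωB97M-V/def2-TZVP//B3LYP-D3(BJ)/def2-SVP in the gas phase in the series.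

What do the four transition states look like? By bond order is meant the Wiberg bond order in the IAO basis, by charge the IAO charge, at B3LYP-D3(BJ)/def2-SVP. The transition state is early in all four paths. How far have the new bonds come? On average the two forming bonds stand at 31% of their change in bond order at the transition state of the endo ortho path, and on average the two forming bonds stand at 31% of their change in bond order at the transition state of the exo ortho path. On the meta side, on average the two forming bonds stand at 36% of their change in bond order at the transition state of the endo meta path, and on average the two forming bonds stand at 38% of their change in bond order at the transition state of the exo meta path. Does one new bond run ahead on the ortho side? C1-C6 is further along than C5-C3 at the transition state of the endo ortho path, and at the transition state of the exo ortho path, C1-C6 is further along than C5-C3. Synchronicity puts all four on one scale: in rising order of the synchronicity at the transition state: the endo ortho path, 0.50, and the exo ortho path, 0.51, about the same; the exo meta path, 0.88; the endo meta path, 0.94.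

Now the far end of each path. The ortho pair shows a reaction energy of -46.3 kcal/mol in electronic energy between the separate, relaxed molecules of the two sides at ωB97M-V/def2-TZVP//B3LYP-D3(BJ)/def2-SVP in the gas phase on the endo ortho path and a reaction energy of -46.9 kcal/mol in electronic energy between the separate, relaxed molecules of the two sides at ωB97M-V/def2-TZVP//B3LYP-D3(BJ)/def2-SVP in the gas phase on the exo ortho path. The meta pair shows a reaction energy of -44.8 kcal/mol in electronic energy between the separate, relaxed molecules of the two sides at ωB97M-V/def2-TZVP//B3LYP-D3(BJ)/def2-SVP in the gas phase on the endo meta path and a reaction energy of -45.4 kcal/mol in electronic energy between the separate, relaxed molecules of the two sides at ωB97M-V/def2-TZVP//B3LYP-D3(BJ)/def2-SVP in the gas phase on the exo meta path. Does the reaction energy go along with the barrier here?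

Among the four paths, in every pair that differs in both, the lower barrier in electronic energy above the separated molecules at ωB97M-V/def2-TZVP//B3LYP-D3(BJ)/def2-SVP in the gas phase goes with the lower reaction energy between the separate, relaxed molecules of the two sides; in two further pairs the barrier differs though the reaction energy does not.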